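In `C[C:5](C#N)=[N+:3]=[N-:8].C1COC([C:6]#[N:7])O1>>C[C@@:5]1(C#N)[N:3]=[N:8][N:7]=[C:6]1C1OCCO1`, the reacting carbon C5 of the first molecule bears a methyl group and a cyano group and is double-bonded to N3. N3 is double-bonded in turn to the terminal N8; N3 carries a formal positive charge and N8 a formal negative charge. In the second molecule, the reacting cyano group, with C6 triple-bonded to N7, sits on the dioxolane ring, at the ring carbon that is bonded to both ring oxygen atoms. N7 is the terminal atom of this group.

As drawn, from left to right, this step is a 1,3-dipolar cycloaddition of a diazo compound to a cyano group.

Two bonds form between the molecules: C5-C6 joins the two reacting carbons, and N8-N7 joins the terminal nitrogen of the diazo unit to the cyano nitrogen. C5-N3 drops to a single bond. C6-N7 drops to a double bond. New in the product is a five-membered ring of two carbon and three nitrogen atoms, C5, N3, N8, N7 and C6, and the product carries no formal charges. C5 now bears four different groups, the methyl group, the cyano group, N3 and C6, and is a stereocentre. C6 now bears the dioxolane ring and C5 and is double-bonded to N7.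

In this class two molecules meet at the saddle point; its barriers here are measured from the separated molecules, at B3LYP-D3(BJ)/def2-SVP, on that level's own geometries and harmonic frequencies, each gas ideal at 1 atm, 298.15 K. A Gibbs free energy of activation adds to the electronic barrier the changes in zero-point energy, thermal enthalpy and, times minus the temperature, entropy. In electronic energy the barrier is 13.9 kcal/mol, in free energy 29.4 kcal/mol: this step's correction comes to +15.5 kcal/mol. Taken alone the entropy term amounts to +15.3 kcal/mol; joining two freely moving molecules into one unit at the saddle point trades translation and rotation for vibration. 57 of this class's steps give a median correction of +14.0 kcal/mol; their middle four fifths span +12.5 kcal/mol to +14.7 kcal/mol; the step told here lies over that range. Expect a further step's barrier in free energy to be its electronic barrier plus 14.0 kcal/mol, with a margin of 1.5 kcal/mol, as in at least four of five counted steps of the class. Tried on this step: 13.9 kcal/mol and 14.0 kcal/mol add up to 27.9 kcal/mol; the calculation gives 29.4 kcal/mol: 1.5 kcal/mol off, inside the margin; the margin is the greater distance from the median to an end of the range, so a step past the end nearer the median may still fall inside it.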